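`C[C@@H:3]1[CH2:1][C:8](CC#N)=[N:2]1>>C/[CH:3]=[N:2]/[C:8](CC#N)=[CH2:1]`

`CCOC(=O)[C:8]1=[N:2][C@@H:3](C)[CH2:1]1>>CCOC(=O)[C:8](/[N:2]=[CH:3]/C)=[CH2:1]`

One class holds both reactions shown: taken from left to right as drawn, either one is a four-electron ring opening of a 1-azetine.

Same in both: the left-hand side is a four-membered ring of one nitrogen and three carbons with one double bond in it, and the right-hand side is an open chain. Reading the ring by labels: C8 carries the double bond to N2, N2 is joined to C3, C3 to C1, and C1 back to C8; C3 bears a methyl group, and C1 is a methylene carbon. C1-C3 breaks, and the ring is open between those two carbons. C1-C8 rises to a double bond. N2-C3 rises to a double bond. C8-N2 drops to a single bond. Changed from one member to the other is the group on C8 alone: the cyanomethyl member has a cyanomethyl group there, the ethoxycarbonyl member an ethoxycarbonyl group. It sits on C8 itself on each side, directly on an atom whose bonds change: a ring atom between C1 and N2 on the left-hand side, the chain atom between C1 and N2 on the right-hand side.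

Right-hand side less left-hand side, taken between the reactant and the product, each at its lowest located minimum: that is either member's reaction energy; reaction energies are ranked with their signs, the more negative being the lower, and not ranked at 1.0 kcal/mol or less apart; the reaction energies compared are electronic ones, from the single level B3LYP-D3(BJ)/def2-SVP; the four numbers rest on the structures optimised in the gas phase. The reaction energies in the gas phase are -7.5 kcal/mol (the cyanomethyl member) and -9.7 kcal/mol (the ethoxycarbonyl member): a difference of 2.2 kcal/mol, and the ethoxycarbonyl member lies lower. The cyanomethyl member has a reaction energy of -6.6 kcal/mol in a conductor-like polarizable continuum model of acetonitrile, the ethoxycarbonyl member one of -8.0 kcal/mol: a difference of 1.4 kcal/mol, and the ethoxycarbonyl member lies lower. The ethoxycarbonyl member's reaction energy less the cyanomethyl member's equals the energy of an exchange on paper, in which the ethoxycarbonyl member's reaction runs forwards and the cyanomethyl member's backwards. The shifts from the gas phase to the conductor-like model of acetonitrile are +0.9 kcal/mol (the cyanomethyl member) and +1.7 kcal/mol (the ethoxycarbonyl member); that takes the difference from -2.2 kcal/mol to -1.4 kcal/mol: a change of 0.8 kcal/mol. For this class the count runs over 313 pairs, which draw on 264 reactions: signs aside, the median is 0.9 kcal/mol for a reaction energy's shift and 0.4 kcal/mol for a difference's change, and 0.8 kcal/mol bounds the change in eight pairs out of ten; a lower member is named in the gas phase in 232 pairs; in the conductor-like model of acetonitrile that member stays lower in 218, gives way in none, and the call is too close in 14; that count includes this pair. For a pair of the class that was not counted, take the difference as it stands in the gas phase and use that value in the conductor-like model of acetonitrile: eight pairs out of ten stay within 0.8 kcal/mol; the lower member stays the lower in 218 of 232 pairs that can be ranked; single reaction energies are shifted at least twice as much, 0.9 kcal/mol against 0.4 kcal/mol in the median; what is measured is the change of medium, not the error of the continuum model. This pair: a change of 0.8 kcal/mol in the difference, within the 0.8 kcal/mol that covers eight pairs in ten; and the ethoxycarbonyl member keeps the lower reaction energy from the gas phase to the conductor-like model of acetonitrile.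

How often such an estimate holds was counted on some computed cases of the class; for further cases it may hold less often.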